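On seeing `C[N:4]1[NH:6][CH:3]=[CH:9][N:5]1N`, the forecaster thought of a ring opening. The five-membered ring holds three nitrogen atoms in a row: N4 bears the methyl group, N6 bears a hydrogen, and N5 bears the amino group. In the product `C[N-:4]/[NH+:6]=[CH:3]\[CH:9]=[N:5]/N` the ring is gone, N4 is drawn with a negative charge and N6 with a positive one.

How would the bond come apart? The forecaster pictured a cleavage that would send both electrons of the nitrogen-nitrogen bond to N4. It reasoned that the ring's pi electrons would rearrange into an open conjugated chain. The forecaster pictured a twisting motion that would let the lone pair on N4 come into conjugation as the sigma bond stretched.

What would this cost? The forecaster argued that a charge-separated open chain with nothing around it to stabilise it should be expensive to reach. It reasoned that the negative charge would land on a nitrogen bearing only a methyl group, and that this would give no help. The forecaster thought that a weak bond between two nitrogen atoms would keep the intrinsic cost down, but it expected the charged endpoint to keep the barrier high all the same.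

Where would the transition state lie? The forecaster assumed a costly endpoint, and it inferred that the transition state should come late. The breaking bond was expected to be stretched beyond a normal single bond yet short of full separation.

Now the geometry of the breaking bond. The optimised structures have N4-N5 measuring 1.49 Å at the reactant end of the path and N4-N5 measuring 2.13 Å at the transition state. The forecast of 2.15 Å for N4-N5 was 0.02 Å too long, which counts as a hit.

Next, what the electrons are doing at that point. For what follows, bond orders are Wiberg bond orders in the IAO basis and charges are IAO charges, at B3LYP-D3(BJ)/def2-SVP. At the saddle point the analysis shows an N4-N5 bond order of 0.47 at the transition state. Around the former ring it shows an N5-C9 bond order of 1.23, a C9-C3 bond order of 1.66 and an N6-C3 bond order of 1.14. The charges on the two nitrogen atoms of the breaking bond can be read in pairs. N4 carries -0.11 e on N4 at the reactant end of the path and -0.26 e on N4 at the transition state. Its partner carries -0.08 e on N5 at the reactant end of the path and -0.16 e on N5 at the transition state.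

How far along is the cleavage? By the bond-order count, N4-N5 has covered 53% of the way to its product bond order, and along the path the bonds change in one stage. On the position of the saddle point, the blind forecast that the transition state would be late does not hold: the transition state is central.

There remains the height of the climb. As to convention, barriers are counted from the minimum at the reactant end of the path; unless something else is named they are given in electronic energy, in the gas phase, at ωB97M-V/def2-TZVP//B3LYP-D3(BJ)/def2-SVP. The two ends of the path are separated by a -4.4 kcal/mol reaction energy in electronic energy between the minima at the two ends of the path at ωB97M-V/def2-TZVP//B3LYP-D3(BJ)/def2-SVP in the gas phase. At this level the forecaster's guess of a costly endpoint does not hold: the open chain lies below the ring. The calculation finds a 31.6 kcal/mol barrier in electronic energy above the minimum at the reactant end of the path at ωB97M-V/def2-TZVP//B3LYP-D3(BJ)/def2-SVP in the gas phase. The blind forecast of 34.0 kcal/mol for the barrier in electronic energy above the minimum at the reactant end of the path at ωB97M-V/def2-TZVP//B3LYP-D3(BJ)/def2-SVP in the gas phase was 2.4 kcal/mol too high.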